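In `C=[N:6][C:5](=O)C(C)(C)O` the carbonyl carbon C5 carries three neighbours: its own oxygen, the nitrogen N6, and a quaternary carbon that bears two methyl groups and a hydroxyl group. N6 in turn is doubly bonded to a terminal methylene carbon. The second molecule is `[H][H]`, with the atoms Ha and Hb.

What has to change to reach `C=[NH:6]` and `CC(C)(O)[CH:5]=O`? The whole step is `C=[N:6][C:5](=O)C(C)(C)O.[H][H]>>C=[NH:6].CC(C)(O)[CH:5]=O`. The bond C5-N6 breaks and the bond Ha-Hb breaks. In exchange, the bond C5-Ha forms, which leaves an aldehyde at C5, and the bond N6-Hb forms, which leaves the imine of the methylene group. Two bonds break and two bonds form, all in the same step.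

What shape do the reacting atoms take at the saddle point? C5, N6, Hb and Ha form a ring of four atoms there.

From where are the energies counted, and at which level was the geometry found? In what comes next, barriers are counted from the separated molecules; unless something else is named they are given in electronic energy, in the gas phase, at B3LYP-D3(BJ)/def2-SVP.

How high is the saddle point at the geometry's own level, and where do the products lie? The optimised structures yield a 51.5 kcal/mol barrier in electronic energy above the separated molecules at B3LYP-D3(BJ)/def2-SVP in the gas phase. For the two sides of the step the calculation finds a 0.3 kcal/mol reaction energy in electronic energy between the separate, relaxed molecules of the two sides at B3LYP-D3(BJ)/def2-SVP in the gas phase.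

What does the dispersion term contribute? A single point with that term left out has a 54.1 kcal/mol barrier in electronic energy above the separated molecules at B3LYP/def2-SVP//B3LYP-D3(BJ)/def2-SVP in the gas phase. Set against the geometry's own level, at B3LYP-D3(BJ)/def2-SVP, in electronic energy, the D3(BJ) dispersion term lowers the barrier, counted from the separated molecules, by 2.6 kcal/mol. The products then come with a -2.6 kcal/mol reaction energy in electronic energy between the separate, relaxed molecules of the two sides at B3LYP/def2-SVP//B3LYP-D3(BJ)/def2-SVP in the gas phase.

What is the answer at the next level by name? This single point has a 58.0 kcal/mol barrier in electronic energy above the separated molecules at M06-2X/def2-TZVP//B3LYP-D3(BJ)/def2-SVP in the gas phase. As for the shift, in electronic energy in the gas phase, the change from B3LYP-D3(BJ)/def2-SVP to M06-2X/def2-TZVP//B3LYP-D3(BJ)/def2-SVP raises the barrier, counted from the separated molecules, by 6.5 kcal/mol. The two sides are separated by a -2.1 kcal/mol reaction energy in electronic energy between the separate, relaxed molecules of the two sides at M06-2X/def2-TZVP//B3LYP-D3(BJ)/def2-SVP in the gas phase.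

And the remaining level? Here the saddle point stands as a 57.7 kcal/mol barrier in electronic energy above the separated molecules at ωB97M-V/def2-TZVP//B3LYP-D3(BJ)/def2-SVP in the gas phase. The products come with a -2.9 kcal/mol reaction energy in electronic energy between the separate, relaxed molecules of the two sides at ωB97M-V/def2-TZVP//B3LYP-D3(BJ)/def2-SVP in the gas phase. As for the shift, in electronic energy in the gas phase, the change from B3LYP-D3(BJ)/def2-SVP to ωB97M-V/def2-TZVP//B3LYP-D3(BJ)/def2-SVP raises the barrier, counted from the separated molecules, by 6.2 kcal/mol.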